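`CC(C)/[CH:6]=[S+:7]/[O-:9].C[C:4](C1CC1)=[CH2:1]>>CC(C)[C@H:6]1[S:7][O:9][CH2:1][C@@:4]1(C)C1CC1`

`CC(C)/[CH:6]=[S+:7]/[O-:9].C[C:4](C(F)F)=[CH2:1]>>CC(C)[C@@H:6]1[S:7][O:9][CH2:1][C@:4]1(C)C(F)F`

As drawn, from left to right, either reaction is a 1,3-dipolar cycloaddition of a sulfine (a thiocarbonyl oxide) to an alkene.

Same in both: the sulfine `CC(C)/[CH:6]=[S+:7]/[O-:9]` and the way it adds. Its C6 carries one hydrogen and an isopropyl group and is double-bonded to the positively charged S7, which holds the negatively charged O9. S7 is the middle atom of the dipole, with C6 and O9 as its ends. The alkene has a methylene end, C1, double-bonded to C4, and C4 carries a methyl group in both reactions.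

In the cyclopropyl member and the difluoromethyl member alike, two bonds form: C6-C4 and O9-C1. C6-S7 drops to a single bond, C4-C1 as well. No bond is drawn as breaking.

The one change is the second group on C4: a cyclopropyl group in the cyclopropyl member, joined through one carbon of its three-membered ring, and a difluoromethyl group in the difluoromethyl member, a carbon with two fluorines and one hydrogen. Either way the group stands directly on C4, an atom of the new C6-C4 bond.

Each product has a saturated five-membered ring running C6, S7, O9, C1, C4, and the formal charges on S7 and O9 are gone. C4 ends up with four carbon neighbours: C6, C1, the methyl group and the changed group. The cyclopropyl member's product is `CC(C)[C@H]1SOC[C@@]1(C)C1CC1`, the difluoromethyl member's `CC(C)[C@@H]1SOC[C@]1(C)C(F)F`.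

The geometries come from the gas phase for both media; a gap is called only where it is larger than 1.0 kcal/mol; the barriers are given in electronic energy, all of them at B3LYP-D3(BJ)/def2-SVP; the zero of both barriers is the separated molecules. The cyclopropyl member comes to a barrier of 11.5 kcal/mol in the gas phase, the difluoromethyl member to one of 9.5 kcal/mol, a gap of 2.0 kcal/mol with the difluoromethyl member as the lower. The cyclopropyl member's barrier stands at 13.7 kcal/mol and the difluoromethyl member's at 12.3 kcal/mol in a conductor-like polarizable continuum model of acetonitrile: the difluoromethyl member has the lower barrier, by 1.4 kcal/mol. Set against the gas phase, the conductor-like model of acetonitrile moves the cyclopropyl member's barrier by +2.2 kcal/mol and the difluoromethyl member's by +2.8 kcal/mol: the gap (the difluoromethyl member's barrier less the cyclopropyl member's) goes from -2.0 kcal/mol to -1.4 kcal/mol and so moves by 0.6 kcal/mol. With 436 pairs of 356 reactions of this class counted, the sizes of the moves have these medians: 2.2 kcal/mol for a barrier, 0.7 kcal/mol for a gap; for eight of ten gaps the move is 1.1 kcal/mol or less; the order that is called in the gas phase, in 297 pairs, stands in the conductor-like model of acetonitrile in 252, is turned round in none and is too close to call in 45; this pair is one of those counted. When a further pair of the class is taken up, what the gap is in the gas phase serves as the estimate in the conductor-like model of acetonitrile, and eight of ten stay within 1.1 kcal/mol of that; against a gap's 0.7 kcal/mol, a barrier's own median move is 2.2 kcal/mol: twice as much or more; the 1.1 kcal/mol comes from the spread of the gaps' moves and says nothing of the error of the continuum model. This pair's gap moves by 0.6 kcal/mol, within the allowance of 1.1 kcal/mol; the pair's order holds: the difluoromethyl member has the lower barrier in the gas phase and in the conductor-like model of acetonitrile.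

How often such an estimate holds was counted on some computed cases of the class; for further cases it may hold less often.

A basis as small as def2-SVP describes oxidised sulfur poorly. On the same geometries the more reliable ωB97M-V/def2-TZVP gives gas-phase barriers of 23.3 kcal/mol for the cyclopropyl member and 21.9 kcal/mol for the difluoromethyl member.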